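Methyl groups sit on two of the reacting carbons of `[H]/N=[C:8](/C)[CH:1](C)[C:3](O)=[O:9]>>[H]/N=[C:8](/C)[O:9]/[C:3](O)=[CH:1]\C`, C1 and C8, and the third reacting carbon, C3, carries a hydroxyl group. The fourth reacting atom, O9, is the doubly bonded oxygen on C3, so C3 and O9 belong to a carboxylic acid group. C8 is an imine carbon, doubly bonded to a nitrogen that holds one hydrogen, and C1 holds one hydrogen and stands between C8 and C3. Steps of two public data sets, computed anew, with the same pattern of forming, breaking and order-changing bonds between the same elements make up its class. Both structures are neutral and carry no formal charge, and they are isomers: the same atoms appear on both sides, joined differently. Four bonds change, all among the four reacting atoms. C1-C8 breaks, which removes the carbon-carbon link between the imine carbon and the acid part of the chain. C8-O9 forms in the same step. C3-O9 drops to a single bond, and C1-C3 rises to a double bond. The nitrogen and every hydrogen stay out of these changes: the carbon-nitrogen double bond, the hydrogen on nitrogen, the hydroxyl group on C3, the hydrogen on C1 and both methyl groups appear unchanged in the product. What is new in the product is an oxygen bridge between C3 and C8 and a carbon-carbon double bond: C8 now bears its methyl group, its imine nitrogen and O9, C3 bears the hydroxyl group, O9 and the double bond to C1, and C1 bears a methyl group, a hydrogen and that double bond. At the saddle point C1, C3, O9 and C8 form a ring of four atoms. Geometries from B3LYP-D3(BJ)/def2-SVP; on them electronic energies in the gas phase, barriers from the minimum at the reactant end of the path. At B3LYP/def2-SVP this step's barrier is 71.4 kcal/mol, at B3LYP-D3(BJ)/def2-SVP 71.1 kcal/mol: a move by -0.3 kcal/mol. That move has a median of +0.3 kcal/mol in its class (241 steps computed alike) and runs from -0.4 kcal/mol to +0.7 kcal/mol in eight of ten: this step lies inside that span. The class's median move, +0.3 kcal/mol, is small: what counts on a next step of this class computed alike is the allowance: the barrier at B3LYP/def2-SVP with the median added came within 0.7 kcal/mol of the barrier at B3LYP-D3(BJ)/def2-SVP in eight of ten or more of these steps. On this step itself 71.4 kcal/mol with the median added gives 71.7 kcal/mol, 0.6 kcal/mol from the 71.1 kcal/mol at B3LYP-D3(BJ)/def2-SVP: within that allowance; with nothing added the two barriers lie 0.3 kcal/mol apart; this step is one of the 241 steps counted.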